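`Nc1[cH:6][cH:5][n:3][nH:7]1`

Let us begin with the bonds, and you can check each one against the labelled drawing as we go. One bond has to be made: C5-H6 forms. One bond has to be given up: C6-H6 breaks. That is the whole list of what the drawing shows being made and unmade.

Here is the reactant with its labels: `Nc1[cH:6][cH:5][n:3][nH:7]1`. You see a ring of five atoms. C6 carries H6, and C5 is the ring atom next to it. C5 is also bonded to N3, and N3 is bonded to N7, which carries a hydrogen of its own. An amino group sits on the remaining ring carbon, the one between C6 and N7. Now the product: `NC1=[C+:6][CH2:5][N-:3][NH:7]1`. What is different? C5 now holds two hydrogens, the former H6 among them. C6 holds none and is drawn with a positive formal charge, while N3 is drawn with a negative one. The ring itself stays closed.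

Which atoms take part directly? H6, C6 and C5. The two carbons are bonded to each other. At the transition state the reacting atoms form a ring of three atoms.

What is open, then? How high does the energy go while H6 crosses over? Where along the way does the transition state lie? How do the two bonds to H6 stand relative to each other there? And does the crossing run in one go or with a stop in between?

Two conventions, and then we walk. On the bonds: by bond order is meant the Wiberg bond order in the IAO basis, by charge the IAO charge. On the energies: unless something else is named, an energy here is an electronic energy at B3LYP-D3(BJ)/def2-SVP in the gas phase, and a barrier is counted from the minimum at the reactant end of the path.

Start on the reactant side and keep your eye on H6 and its distance to each of the two carbons. The calculation finds that 24% into the stretch of the path in which the bonds change, the electronic energy at B3LYP-D3(BJ)/def2-SVP in the gas phase stands at 65.8 kcal/mol above the minimum at the reactant end of the path; C5-H6 is 1.50 Å long (bond order 0.16), C6-H6 is 1.18 Å long (0.74).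

Now move on along the path and look at the same two distances again, this time close to the top. There, 75% into that stretch the energy stands at 84.7 kcal/mol; C5-H6 is 1.15 Å long (bond order 0.73), C6-H6 is 1.69 Å long (0.15).

Where exactly is the top? According to the calculation, the transition state comes at 72% of the stretch of the path in which the bonds change. How is that position to be judged? In terms of the bonds, judged by how far the bond changes have come, the transition state is late.

What about the two bonds to H6 at that place? The calculation finds that at the transition state, C6-H6 and C5-H6 are about equally far along.

Is there any stop on the way across? As for the profile, the path runs in one stage.

That leaves the height of the climb, which you have been waiting for. For the path we have just walked, the calculation gives a barrier of 84.8 kcal/mol in electronic energy above the minimum at the reactant end of the path at B3LYP-D3(BJ)/def2-SVP in the gas phase. Taking the same geometries to the second method, the calculation gives a barrier of 83.6 kcal/mol in electronic energy above the minimum at the reactant end of the path at ωB97M-V/def2-TZVP//B3LYP-D3(BJ)/def2-SVP in the gas phase.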